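What does it cost an aryl radical to bond to the inner carbon of its own allyl group? The reaction as drawn is `N(=C\c1c(OC[CH:2]=[CH2:1])[c:6]c(F)cc1)/Nc1cc(nc2c(C(F)(F)F)cccc12)C(F)(F)F>>c1(F)ccc(c2[c:6]1[C@H:2]([CH2:1])CO2)/C=N/Nc1cc(nc2c1cccc2C(F)(F)F)C(F)(F)F`. The reaction is a five-membered ring closure by an aryl radical on an allyl group. The radical centre is C6, a ring carbon that bears no hydrogen. One of its ring neighbours carries fluorine, and the other carries the oxygen of the allyl ether. The hydrazone chain, with its quinoline and two trifluoromethyl groups, stands on the next ring carbon beyond that oxygen-bearing one. One bond forms, C2-C6, and C1-C2 becomes a single bond. The new ring holds C6, C2, the methylene group, the oxygen and the oxygen-bearing ring carbon, while C1 lies outside it as a methylene end with the unpaired electron. Two questions arise at the saddle point: how close have C2 and C6 come, and how much has the alkene bond stretched? The optimised structure shows C2-C6 of length 2.35 Å at the saddle point, beside C2-C6 measuring 1.52 Å in the path's last minimum. The alkene bond shows C1-C2 measuring 1.32 Å in the path's first minimum, a C1-C2 distance of 1.34 Å at the saddle point and a C1-C2 distance of 1.49 Å at the end of the path. How high is the climb to this saddle point? A neural network potential named OrbMol v2 supplied both energies and geometries. For the energies, numbers mean gas-phase electronic energy, counted from the starting minimum. The calculation returns a barrier of 3.6 kcal/mol. And where does the step finish? It comes with a -35.1 kcal/mol reaction energy, between the two end minima. The path started from a single starting conformer. The potential imitates ωB97M-V/def2-TZVPD.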